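`C[C:6](=O)[C:5](O)(O)[CH:3](C)C`

Exam question: what barrier does this step have in two kinds of calculation on one set of geometries, and what does that say for a next step of its class? As drawn, C6 carries a methyl group and a carbonyl oxygen, C5 next to it carries two hydroxyl groups, and C3 carries two methyl groups and the hydrogen H3, in `C[C:6](=O)[C:5](O)(O)[CH:3](C)C>>C[C:3](C)=[C:5](O)O.C[CH:6]=O`. The steps of one class all share one pattern of changing bonds between the same elements; in this step a carbon-hydrogen bond forms, a carbon-carbon bond breaks, a carbon-hydrogen bond breaks and a carbon-carbon single bond becomes a double bond; the members are steps that start from one molecule, taken from two public data sets and computed anew. For the class it counts which bonds change and which of them share an atom, nothing else in the molecule; no member has more than 10 non-hydrogen atoms. The reactant is a ketone whose carbonyl carbon C6 is joined to a dihydroxy carbon, C5, and C5 in turn bears an isopropyl group through C3. One molecule enters the step and two leave it. H3 passes from C3 to C6: the C3-H3 bond breaks and the C6-H3 bond forms. The C5-C6 bond breaks, and the carbon chain parts between the dihydroxy carbon and the carbonyl carbon. At the saddle point C3, C5, C6 and H3 form a ring of four atoms. C5-C3 rises to a double bond, which gives the alkene `C[C:3](C)=[C:5](O)O` with two methyl groups on C3 and two hydroxyl groups on C5; C6, now bearing the former H3, is the aldehyde carbon of acetaldehyde, `CC=O`. The geometries come from B3LYP-D3(BJ)/def2-SVP; the barriers, electronic energies in the gas phase, count from the minimum at the reactant end of the path. Between B3LYP/def2-SVP and B3LYP-D3(BJ)/def2-SVP this step's barrier moves by -0.5 kcal/mol: from 66.9 kcal/mol to 66.4 kcal/mol. For that change the class's median is -0.2 kcal/mol over 309 steps computed alike; eight of ten lie between -0.6 kcal/mol and +0.3 kcal/mol; this step lies inside that span. The class's median move is small, -0.2 kcal/mol, so it is the allowance that counts; for a next step computed alike expect the barrier at B3LYP-D3(BJ)/def2-SVP within 0.5 kcal/mol of its barrier at B3LYP/def2-SVP plus the class's median: eight of ten or more of the counted steps lay inside. Taken as it is, this step's barrier at B3LYP/def2-SVP misses the one at B3LYP-D3(BJ)/def2-SVP by 0.5 kcal/mol; the class's median added gives a sum of 66.7 kcal/mol, 0.3 kcal/mol away: within the allowance. This step is itself among the 309 steps counted.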